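Student: When `O[C@H]1C[C@H]2O[C@@H]12` opens up to `C=C(O)CC=O`, which bonds go in what sequence, and how high is the climb?

Tutor: Let us start with what is drawn. With labels the step reads `O[C@H:2]1C[C@H:9]2[O:7][C@@H:3]12>>O[C:2](C[CH:9]=[O:7])=[CH2:3]`. The reactant has a four-membered carbon ring and a three-membered ring holding an oxygen, and the two rings share one edge. That shared edge is C9-C3, and O7 bridges its two carbons. C2 sits next to C3 in the four-membered ring; it bears a hydroxyl group and the hydrogen H2. An unlabelled methylene group joins C2 to C9 and stays as it is throughout.

Now the changes. C9-C3 breaks and O7-C3 breaks, so C3 is cut off from both C9 and O7. C2-H2 breaks and C3-H2 forms, which moves the hydrogen from one carbon to its neighbour. C2-C3 rises to a double bond, with the hydroxyl group still on C2. C9-O7 rises to a double bond, and that end of the open chain becomes an aldehyde. C3 ends up as a terminal methylene carbon.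

From the structures alone, what would one expect? The forecaster reasoned that the two ring bonds at C3 would loosen at the outset and leave a carbene-like centre there. It reasoned that H2 would cross from C2 only once that centre had developed, so that C9-C3 would change before C2-H2. The forecaster pictured a single saddle point with two stages along the path, and it thought that the hydrogen shift would finish on the far side of the saddle. The forecaster argued that two sigma bonds would have to loosen before carbonyl formation and ring opening could pay anything back, but that the fused small rings should keep the cost below that of an ordinary ring fragmentation. The forecaster judged that the step should release a good deal of energy, and it concluded that the saddle point would be central.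

Now we walk the computed path. Two conventions are needed for that: the level is B3LYP-D3(BJ)/def2-SVP in the gas phase and the energies are given in electronic energy, unless something else is named; a barrier is counted from the minimum at the reactant end of the path. Likewise, the charges are IAO charges and the bond orders are of Wiberg's kind, in the IAO basis.

Where is the top? The transition state comes at 37% of the stretch of the path in which the bonds change. At that place look at H2 between its two carbons, and set the two ring bonds of C3 beside it: 37% into the stretch of the path in which the bonds change, the electronic energy at B3LYP-D3(BJ)/def2-SVP in the gas phase stands at 61.3 kcal/mol above the minimum at the reactant end of the path; C3-H2 is 1.34 Å long (bond order 0.43), C2-H2 is 1.38 Å long (0.42), C9-C3 is 1.55 Å long (0.88), O7-C3 is 2.16 Å long (0.26). Among the ring bonds, O7-C3 is further along than C9-C3 at the transition state. For the hydrogen, C2-H2 is further along than C9-C3 at the transition state.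

Beyond the top, the bond to keep an eye on is the shared edge of the two rings, and there C9-C3 is half changed at 75% of the stretch of the path in which the bonds change. The whole set of changing bonds can be inspected at that same place: 75% into the stretch of the path in which the bonds change, the electronic energy at B3LYP-D3(BJ)/def2-SVP in the gas phase stands at 29.6 kcal/mol above the minimum at the reactant end of the path; C3-H2 is 1.10 Å long (bond order 0.89), C2-H2 is 2.09 Å long (0.02), C9-C3 is 1.81 Å long (0.50), O7-C3 is 2.49 Å long (0.05).

Turning to the sequence: the blind forecast that C9-C3 would change before C2-H2 along the path does not hold: along the path C2-H2 changes before C9-C3. The forecast that the path would run in two stages does not hold: along the path the bonds change in one stage. On the location of the saddle point, the forecast that the transition state would be central holds: judged by how far the bond changes have come, the transition state is central.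

That leaves your question about the height. The path's own top corresponds to a barrier in electronic energy above the minimum at the reactant end of the path at B3LYP-D3(BJ)/def2-SVP in the gas phase that comes to 61.3 kcal/mol. A second energy evaluation on the same geometries yields a barrier in electronic energy above the minimum at the reactant end of the path at ωB97M-V/def2-TZVP//B3LYP-D3(BJ)/def2-SVP in the gas phase that comes to 63.7 kcal/mol. As to the height, the blind forecast of 38.0 kcal/mol for the barrier in electronic energy above the minimum at the reactant end of the path at B3LYP-D3(BJ)/def2-SVP in the gas phase came out 23.3 kcal/mol too low.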